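What may a sceptic claim before any energy is on the table? What the drawing carries, and that is `C[N:1]=[N+:6]=[N-:3].CC(=O)OCC[C:7]#[CH:5]>>CC(=O)OCC[c:7]1[n:3][n:6][n:1](C)[cH:5]1`. A methyl group sits on N1, at one end of the azide chain N1, N6, N3, and N3 at the other end bears no substituent. On the alkyne, C5 carries a hydrogen, and C7 carries a two-carbon chain that ends in the ester group. The new bonds N1-C5 and N3-C7 close a five-membered ring in the product.

As drawn, from left to right, this step is a 1,3-dipolar cycloaddition of an azide to an alkyne.

What has to be known next? The saddle point and the minima on both sides were optimised at B3LYP-D3(BJ)/def2-SVP, and each further level is a single point on those structures. How high is the barrier? How far does that number differ from level to level? And what of the reaction energy? The level is B3LYP-D3(BJ)/def2-SVP in the gas phase, the energies are given in electronic energy and a barrier is counted from the separated molecules, unless something else is named. The calculation starts from a barrier of 12.9 kcal/mol above the separated molecules, in electronic energy at B3LYP-D3(BJ)/def2-SVP in the gas phase.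

Is that number tied to its level? A single point on the saddle point and the separated molecules brings a barrier of 20.1 kcal/mol above the separated molecules, in electronic energy at B3LYP/6-31G(d)//B3LYP-D3(BJ)/def2-SVP in the gas phase. The next level has a barrier of 12.0 kcal/mol above the separated molecules, in electronic energy at B3LYP-D3(BJ)/6-31G(d)//B3LYP-D3(BJ)/def2-SVP in the gas phase. The remaining level has a barrier of 12.9 kcal/mol above the separated molecules, in electronic energy at PBE0-D3(BJ)/def2-SVP//B3LYP-D3(BJ)/def2-SVP in the gas phase.

What, then, of the two ends of the path, the reactants and the product? The geometry's own level has a reaction energy that comes to -76.5 kcal/mol between the separate, relaxed molecules of the two sides, in electronic energy at B3LYP-D3(BJ)/def2-SVP in the gas phase. Beside it stands a reaction energy that comes to -71.0 kcal/mol between the separate, relaxed molecules of the two sides, in electronic energy at B3LYP/6-31G(d)//B3LYP-D3(BJ)/def2-SVP in the gas phase. Then comes a reaction energy that comes to -77.3 kcal/mol between the separate, relaxed molecules of the two sides, in electronic energy at B3LYP-D3(BJ)/6-31G(d)//B3LYP-D3(BJ)/def2-SVP in the gas phase. The list closes with a reaction energy that comes to -85.9 kcal/mol between the separate, relaxed molecules of the two sides, in electronic energy at PBE0-D3(BJ)/def2-SVP//B3LYP-D3(BJ)/def2-SVP in the gas phase.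

One question remains for a reader who trusts no barrier without its level: how far does each single-point barrier stand from the barrier at the geometry's own level? In electronic energy in the gas phase, the change from B3LYP-D3(BJ)/def2-SVP to B3LYP/6-31G(d)//B3LYP-D3(BJ)/def2-SVP raises the barrier, counted from the separated molecules, by 7.2 kcal/mol. Next, in electronic energy in the gas phase, the change from B3LYP-D3(BJ)/def2-SVP to B3LYP-D3(BJ)/6-31G(d)//B3LYP-D3(BJ)/def2-SVP moves the barrier, counted from the separated molecules, by 0.9 kcal/mol: the two values count as about the same. And for the remaining level, in electronic energy in the gas phase, the change from B3LYP-D3(BJ)/def2-SVP to PBE0-D3(BJ)/def2-SVP//B3LYP-D3(BJ)/def2-SVP moves the barrier, counted from the separated molecules, by 0.0 kcal/mol: the two values count as about the same.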